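`CO[C:5]#[CH:4].C[S:6][OH:3]`

C5-H3 and C4-S6 have to be made and O3-H3 has to be broken in the reaction `CO[C:5]#[CH:4].C[S:6][OH:3]>>CO/[CH:5]=[CH:4]/[S@:6](C)=[O:3]`. As drawn, from left to right, this step is a syn addition of a sulfenic acid to an alkyne over five centres, giving the vinyl sulfoxide. In the alkyne, C4 is the terminal carbon and carries one hydrogen, while C5 carries a methoxy group through its oxygen. In the sulfenic acid, S6 carries a methyl group and O3, and O3 carries H3. H3 passes from O3 to C5, and S6 becomes bonded to C4. C5-C4, a triple bond in the alkyne, is drawn as a double bond in the product. The two reactants end up as one molecule, in which C5 carries the methoxy group and the former H3, and C4 carries its hydrogen and S6. The sulfur-oxygen bond, single in the acid, is drawn double in the sulfoxide. Across the double bond, the methoxy group and S6 are drawn trans to each other, placing H3 and S6 on the same side. S6 is drawn as a stereocentre of defined configuration. The two levels differ in how the energy is computed, not in the structures: the geometries are those of B3LYP-D3(BJ)/def2-SVP; a reaction energy is the difference between the separate, relaxed molecules of the two sides; electronic energies in the gas phase are used throughout. The reaction energy of this step is -38.6 kcal/mol at M06-2X/def2-TZVP, -41.6 kcal/mol at ωB97M-V/def2-TZVP: a shift of -3.0 kcal/mol. Among the 289 steps counted for this class, the median shift is -2.9 kcal/mol, with eight of ten between -3.4 kcal/mol and -2.6 kcal/mol; this step is among those counted and lies inside that span. Given a further step of the class, take 2.9 kcal/mol off its reaction energy at M06-2X/def2-TZVP to estimate the one at ωB97M-V/def2-TZVP; 0.5 kcal/mol is the margin, that span's farthest reach from its median; the margin tells how well the one level can stand in for the other in this class, not how accurate either is. Applied to this step, the rule turns -38.6 kcal/mol into -41.5 kcal/mol (less 2.9 kcal/mol), against -41.6 kcal/mol at ωB97M-V/def2-TZVP; the two values lie 0.1 kcal/mol apart, inside the margin.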